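Which bonds have to be made and broken in `CC(=O)OCC1CC[C:8](=[O+:5][O-:1])[CH2:7]C1>>CC(=O)OC[C@@H]1CC[C:8]([O:5][OH:1])=[CH:7]C1`? H7-O1 forms and H7-C7 breaks, and H7 passes from C7 to O1.

As drawn, from left to right, this step is a 1,4-shift of a hydrogen from the syn alkyl group of a carbonyl oxide to its end oxygen.

What is the molecule on the left? It has a carbon ring of six atoms, and C8 is one of them. C8 carries the carbonyl oxide: a double bond from C8 to O5, with O5 drawn with a positive formal charge. O1 is bonded to O5 alone and is drawn with a negative formal charge. The ring carbon three bonds from C8 bears a methylene side chain, linked through oxygen to an acetyl group, which makes an acetate ester.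

What sits at the reacting atoms? C7 is a ring methylene next to C8, holding H7 and one further hydrogen. C8 bears no hydrogen: its neighbours are C7, a second ring methylene and O5.

What is the molecule on the right? It is a cyclohexene with a hydroperoxide group on C8, the chain running C8, O5, O1, H7. C7-C8 rises to a double bond, and C8-O5 drops to a single bond. O5 and O1 are drawn neutral, and C7 bears one hydrogen. The ring carbon with the side chain carries a stereo mark on this side alone.

Both levels are run on one set of geometries, from B3LYP-D3(BJ)/def2-SVP; a reaction energy is the difference between the reactant and the product, each at its lowest located minimum; all energies are electronic energies in the gas phase. The reaction energy of this step is -22.6 kcal/mol at M06-2X/def2-TZVP, -21.0 kcal/mol at ωB97M-V/def2-TZVP, a shift of +1.6 kcal/mol. Among the 63 steps counted for this class, shifts run from +1.3 kcal/mol to +2.2 kcal/mol in eight cases of ten, with a median of +1.7 kcal/mol; this step, not one of those counted, lies inside that span. For a further step in this class, its reaction energy at M06-2X/def2-TZVP plus 1.7 kcal/mol stands for the one at ωB97M-V/def2-TZVP; 0.5 kcal/mol is the margin (how far that span reaches from its median); it is the shift's spread that the margin measures: how near either level comes to the true value is another matter. Worked on this step, -22.6 kcal/mol plus 1.7 kcal/mol makes -20.9 kcal/mol; at ωB97M-V/def2-TZVP the calculation gives -21.0 kcal/mol, a gap of 0.1 kcal/mol, inside the margin; without the median shift the two values lie 1.6 kcal/mol apart.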